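Let us start with what is drawn on the board. The reactant is `CCC(C)(C)NNC`, with labels `C[NH:5][NH:9][C:4](C)(C)[CH2:3]C`. C4 is a quaternary carbon: it carries two methyl groups, the nitrogen N9 and the methylene carbon C3, which belongs to an ethyl group. N9 bears one hydrogen and is bonded to N5. N5 bears a methyl group and the hydrogen H5. On the product side we have `C/[N:5]=[NH+:9]/[C-:4](C)C` and ethane, `C[CH3:3]`. In the first product N5 is drawn doubly bonded to N9, N9 carries a formal positive charge and C4 a formal negative charge. Three bonds are at stake. C4-C3 breaks. N5-H5 breaks. C3-H5 forms. The ethyl group leaves C4 and takes along the hydrogen of N5.

What would one expect from the structures alone? The forecaster reasoned that a product with separated formal charges should cost a great deal of energy in the absence of any surroundings. It therefore expected a very high barrier, and it expected a transition state that would be late. The forecaster thought that the stretching of the bond between C4 and C3 would be the driving motion. It reasoned that C3 would take on carbanionic character as it pulls away, and that C3 would then pick up H5 from N5. The forecaster argued that hydrogen transfer to a carbon still bonded to C4 would have no electronic reason to happen. It expected C4-C3 to change before C3-H5, and it pictured a path in two stages through one transition state.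

Now we walk along the computed path. Two conventions go on the board beforehand: what follows is electronic energy at B3LYP-D3(BJ)/def2-SVP in the gas phase wherever nothing else is named, with each barrier counted from the minimum at the reactant end of the path. Also, the bond orders are of Wiberg's kind, in the IAO basis and the charges are IAO charges.

We begin at the reactant end of the stretch and look at the three bonds and at the energy there. In the calculation, 2% into the stretch of the path in which the bonds change, the electronic energy at B3LYP-D3(BJ)/def2-SVP in the gas phase stands at 27.4 kcal/mol above the minimum at the reactant end of the path; C3-H5 is 2.04 Å long (bond order 0.02), C4-C3 is 1.88 Å long (0.86), N5-H5 is 1.02 Å long (0.89).

Next we ask where the top of the path lies, and how the ethyl carbon, the hydrogen and the two atoms they are leaving stand at that place. Here the transition state comes at 64% of the stretch of the path in which the bonds change. At that place on the path, 64% into the stretch of the path in which the bonds change, the electronic energy at B3LYP-D3(BJ)/def2-SVP in the gas phase stands at 62.6 kcal/mol above the minimum at the reactant end of the path; C3-H5 is 1.51 Å long (bond order 0.37), C4-C3 is 2.48 Å long (0.32), N5-H5 is 1.21 Å long (0.56).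

How do the three bonds compare at this top? For the two bonds at C3, at the transition state, C3-H5 is less advanced than C4-C3. For the two bonds at the hydrogen, N5-H5 and C3-H5 are about equally far along at the transition state.

That brings us to the position of the saddle point: the blind forecast that the transition state would be late does not hold: judged by how far the bond changes have come, the transition state is central.

What about the sequence along the whole path? The halfway marks are what we can put on the board: C4-C3 is half changed at 54% of the stretch of the path in which the bonds change, and C3-H5 is half changed at 67% of that stretch. As to the sequence, the blind forecast that C4-C3 would change before C3-H5 along the path has the numbers leaning its way: they put C4-C3 ahead, though not by enough on every measure for a firm call. The forecast that the path would run in two stages does not hold: the path has a single stage.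

Finally the height of the climb. The path's own top corresponds to a 62.6 kcal/mol barrier in electronic energy above the minimum at the reactant end of the path at B3LYP-D3(BJ)/def2-SVP in the gas phase. A single-point energy on the same geometries yields a 71.3 kcal/mol barrier in electronic energy above the minimum at the reactant end of the path at ωB97M-V/def2-TZVP//B3LYP-D3(BJ)/def2-SVP in the gas phase. On the height, the blind forecast of 68.0 kcal/mol for the barrier in electronic energy above the minimum at the reactant end of the path at B3LYP-D3(BJ)/def2-SVP in the gas phase was 5.4 kcal/mol too high.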